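A: The forecaster saw the two structures, the bonds that change, the level, the medium and the question asked. It saw no number of the calculation.

B: Put the structures down, then.

A: The step as drawn is `CO[C:7](=O)[C@@:5]1(C)[CH:6]=[CH:4][C:8](C2CC2)=[CH:3]1>>CO[C:7](=O)[C@H:3]1[C:5](C)=[CH:6][CH:4]=[C:8]1C1CC1`.

B: What kind of step is that?

A: The step drawn here, read from left to right, is a [1,5]-sigmatropic shift of an acyl group around a cyclopentadiene ring.

B: Read the drawing for me.

A: The ring holds five carbons: C5, C6, C4, C8 and C3. C5 carries a methyl group and the ester group, whose carbonyl carbon is C7, and C8 carries a cyclopropyl group. C7-C5 breaks and C7-C3 forms, so the ester group ends up on C3, and the methyl group stays on C5. C5-C6 rises to a double bond and C8-C4 rises to a double bond. C3-C8 drops to a single bond and C4-C6 drops to a single bond.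

B: What did the forecaster make of the transition state?

A: The forecaster pictured a bridged structure with C7 bonded partly to both C3 and C5. The forecaster reasoned that the carbonyl carbon could engage the diene through its empty pi orbital. The forecaster argued that both partial bonds should be long and close in length, since the same atom would migrate on both sides.

B: Did it expect any lean between them?

A: The forecaster expected C7-C5 to be marginally shorter than C7-C3. The forecaster reasoned that moving the ester group from the quaternary carbon C5 to a carbon bearing only hydrogen would make the product somewhat more stable. The difference should be small, and the forecaster judged the geometry central.

B: And the height of the barrier?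

A: The forecaster expected the engagement with the diene to make the migration easy, and it guessed one figure for the barrier.

B: Now the calculation. How long are the two partial bonds?

A: The optimised structures have C7-C3 at 1.52 Å at the product end of the path and C7-C3 at 1.83 Å at the transition state. The forecast of 2.18 Å for C7-C3 was 0.35 Å too long. For the breaking bond the path has C7-C5 at 1.53 Å at the reactant end of the path and C7-C5 at 1.85 Å at the transition state. The forecast of 2.12 Å for C7-C5 was 0.27 Å too long.

B: Set the two side by side.

A: C7-C3 at the transition state, 1.83 Å, and C7-C5, 1.85 Å, are about the same.

B: What moves in the imaginary mode?

A: The saddle point has a single imaginary frequency of 621i cm-1. Of the stretching of the two forming and breaking bonds in the imaginary mode, C7-C3 makes up 52%, and of the stretching of the two forming and breaking bonds in the imaginary mode, C7-C5 makes up 48%.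

B: What about the bonding at the saddle point?

A: Bond orders are Wiberg bond orders in the IAO basis and charges are IAO charges, at B3LYP-D3(BJ)/def2-SVP. The two partial bonds carry a C7-C3 bond order of 0.46 at the transition state and a C7-C5 bond order of 0.47. C7-C3 has covered 48% of the way to its product bond order, and C7-C5 has covered 50% of the way to its product bond order. The two forming and breaking bonds have made 49% of their change in bond order on average. The blind forecast that the transition state would be central holds: the saddle point is central. At the transition state, C7-C5 and C7-C3 are about equally far along, and the path carries a synchronicity of 0.98 at the transition state.

B: How does the path run?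

A: Along the path the bonds change in one stage, and along the path C7-C5 and C7-C3 change together.

B: And the ring around the migrating group?

A: One pair of ring bonds carries a C5-C6 bond order of 1.29 at the transition state and a C8-C4 bond order of 1.38. The other pair carries a C3-C8 bond order of 1.31 and a C4-C6 bond order of 1.48.

B: What do the charges on the three carbons at the centre of the shift look like?

A: The migrating carbon has 0.52 e on C7 at the reactant end of the path and 0.51 e on C7 at the transition state. The carbon it leaves has -0.01 e on C5 at the reactant end of the path and 0.01 e on C5 at the transition state. The carbon it joins has -0.17 e on C3 at the reactant end of the path and -0.17 e on C3 at the transition state.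

B: Now the energies.

A: The level is ωB97M-V/def2-TZVP//B3LYP-D3(BJ)/def2-SVP in the gas phase and the energies are given in electronic energy, unless something else is named; a barrier is counted from the reactant at its lowest located minimum. The step as a whole has a -3.8 kcal/mol reaction energy in electronic energy between the separate, relaxed molecules of the two sides at ωB97M-V/def2-TZVP//B3LYP-D3(BJ)/def2-SVP in the gas phase.

B: And the climb to the saddle point?

A: The calculation yields a barrier in electronic energy above the reactant at its lowest located minimum at ωB97M-V/def2-TZVP//B3LYP-D3(BJ)/def2-SVP in the gas phase that comes to 30.8 kcal/mol. The blind forecast of 24.0 kcal/mol for the barrier in electronic energy above the reactant at its lowest located minimum at ωB97M-V/def2-TZVP//B3LYP-D3(BJ)/def2-SVP in the gas phase was 6.8 kcal/mol too low.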